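The forecaster thought first of a formyl group walking along an allyl frame. What do the drawn structures say by themselves? The reactant is `C=[C:7]([CH:4]=O)[CH:3]=[C:1](C)C` and the product is `C=[C:7]=[CH:3][C:1](C)(C)[CH:4]=O`. In the reactant the aldehyde carbon C4 is bonded to C7, and C1 carries two methyl groups. In the product C4 is bonded to C1. C7-C4 breaks and C1-C4 forms. C7, C3, C1 and C4 are the reacting atoms, and they close a ring of four atoms at the saddle point.

What has to be known before any number can be named? The height of the climb, the two distances to C4 at the top, and where along the way the top lies.

On the height, the forecaster reasoned that a shift of a carbon group over three atoms should be hard. It thought that an acyl carbon should migrate more easily than a plain alkyl carbon, because its carbonyl group could take up electron density from the allyl fragment. The forecaster argued that the product should cost energy, since an allene would replace a conjugated diene aldehyde and C1 would become quaternary. The forecaster concluded that the barrier should lie under that of a simple alkyl migration, yet it expected it to lie over that of an ordinary pericyclic step.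

On the distances, the forecaster expected both partial bonds to C4 to be long at the saddle point. It reasoned that the breaking bond would start as a short conjugated single bond and would be stretched from there. The forming bond was expected to be the longer of the two, because the two methyl groups on C1 should resist a close approach.

On the position, the forecaster guessed a central transition state.

Now the calculation, one question after the other. What does the migrating carbon start from? The optimised reactant has C7-C4 at 1.50 Å at the reactant end of the path. How long is that bond at the top? The saddle point shows C7-C4 at 1.97 Å at the transition state. The forecast of 2.05 Å for C7-C4 is 0.08 Å longer than the calculated value and counts as a hit.

And the other contact of C4? In the same structure the calculation finds C1-C4 at 2.01 Å. On this distance, the forecast of 2.20 Å for C1-C4 is 0.19 Å longer than the calculated value. What the new bond settles to is C1-C4 at 1.53 Å at the product end of the path.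

Lengths alone do not tell how much bonding is present, and a measure has to be agreed: by bond order is meant the Wiberg bond order in the IAO basis, by charge the IAO charge, at B3LYP-D3(BJ)/def2-SVP. With that measure the two bonds to C4 come out with a C1-C4 bond order of 0.46 at the transition state and a C7-C4 bond order of 0.45. What of the carbon frame between C7 and C1? It carries a C7-C3 bond order of 1.34 and a C1-C3 bond order of 1.23.

How far along is the change as a whole? Here on average the two forming and breaking bonds stand at 52% of their change in bond order. As to where the saddle point lies, the blind forecast that the transition state would be central holds: the transition state is central. Is there a resting point on the way? In the computed profile the path runs in one stage.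

The energy remains, and it needs its convention: energies are given in electronic energy at ωB97M-V/def2-TZVP//B3LYP-D3(BJ)/def2-SVP in the gas phase, unless something else is named, and a barrier is counted from the minimum at the reactant end of the path. What does the product cost? The two minima are separated by a reaction energy in electronic energy between the minima at the two ends of the path at ωB97M-V/def2-TZVP//B3LYP-D3(BJ)/def2-SVP in the gas phase that comes to 13.3 kcal/mol. How high is the climb itself? For the migration of C4 the answer is a 77.8 kcal/mol barrier in electronic energy above the minimum at the reactant end of the path at ωB97M-V/def2-TZVP//B3LYP-D3(BJ)/def2-SVP in the gas phase. The blind forecast of 38.0 kcal/mol for the barrier in electronic energy above the minimum at the reactant end of the path at ωB97M-V/def2-TZVP//B3LYP-D3(BJ)/def2-SVP in the gas phase lies 39.8 kcal/mol under the calculated value.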